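`CS(=O)(=O)[C:3](C)=[CH2:8].FC(F)(F)[C:7](=[O:5])[O:1][OH:10]>>CS(=O)(=O)[C@@:3]1(C)[CH2:8][O:10]1.FC(F)(F)[C:7]([OH:5])=[O:1]`

`C[C:3](C)=[CH2:8].FC(F)(F)[C:7](=[O:5])[O:1][OH:10]>>C[C:3]1(C)[CH2:8][O:10]1.FC(F)(F)[C:7]([OH:5])=[O:1]`

One class holds both reactions shown: taken from left to right as drawn, either one is an epoxidation of an alkene by a peracid (the Prilezhaev reaction).

One group separates the two reactions: the methylsulfonyl member carries a methylsulfonyl group on C3 where the methyl member carries a methyl group. On the left-hand side of each reaction stand an alkene, with its double bond between C3 and C8, and trifluoroperacetic acid, in which C7 bears O5 as a doubly bonded oxygen and the chain O1, O10, H10. On the right-hand side stand an epoxide and trifluoroacetic acid. An epoxide is a three-membered ring. Its ring atoms here are C3, C8 and O10.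

Three bonds stand on the right-hand side that the left-hand side lacks: C8-O10 and C3-O10, which close the ring, and H10-O5 in the acid. Two bonds are gone: O10-H10 and O10-O1. C3-C8 drops to a single bond, C7-O5 drops to a single bond, and O1-C7 rises to a double bond.

The changed group sits directly on C3, an atom whose bonds change, on both sides of the reaction: on a carbon of the double bond on the left, on a ring carbon of the epoxide on the right. In the methylsulfonyl member, the sulfur atom of the group is the atom bonded to C3. In the methyl member, the changed group is one of two methyl groups on C3.

One definition serves both members: right-hand side less left-hand side, taken between the separate, relaxed molecules of the two sides; reaction energies are ranked with their signs, the more negative being the lower, and not ranked at 1.0 kcal/mol or less apart; neither the kind of energy nor the level changes: each number is an electronic reaction energy at B3LYP-D3(BJ)/def2-SVP; the same structures, those optimised in the gas phase, are used in both media. Taken in the gas phase, the reaction energy is -52.2 kcal/mol in the methylsulfonyl member's case and -52.6 kcal/mol in the methyl member's, 0.4 kcal/mol from each other: no lower member is named. The methylsulfonyl member's reaction energy in a conductor-like polarizable continuum model of toluene amounts to -53.6 kcal/mol, the methyl member's to -54.8 kcal/mol: the methyl member is lower in reaction energy by 1.2 kcal/mol. The methyl member's reaction energy less the methylsulfonyl member's equals the energy of an exchange on paper, in which the methyl member's reaction runs forwards and the methylsulfonyl member's backwards. From the gas phase to the conductor-like model of toluene, -1.4 kcal/mol is the shift of the methylsulfonyl member's reaction energy and -2.2 kcal/mol that of the methyl member's; that takes the difference from -0.4 kcal/mol to -1.2 kcal/mol: a change of 0.8 kcal/mol. In this class, where 570 pairs of 412 reactions are counted, this change of medium shifts a reaction energy by 1.5 kcal/mol and the difference within a pair by 0.2 kcal/mol, median sizes; in eight pairs out of ten the difference changes by at most 0.5 kcal/mol; 314 pairs can be ranked in the gas phase, and in the conductor-like model of toluene the ranking is unchanged in 302, reversed in none and lost, as too close, in 12; this pair was itself counted. On a further pair from this class, carry the difference in the gas phase over unchanged; eight times out of ten the difference in the conductor-like model of toluene lies within 0.5 kcal/mol of that; the ranking is kept in 302 of 314 ranked pairs; one reaction energy alone shifts by 1.5 kcal/mol in the median, at least double the 0.2 kcal/mol of a difference; whether the continuum model is right in itself, these counts do not say. Held against that rule, this pair's difference changes by 0.8 kcal/mol, outside the rule's 0.5 kcal/mol; the call is too close in the gas phase; in the conductor-like model of toluene the lower reaction energy belongs to the methyl member.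

How often such an estimate holds was counted on some computed cases of the class; for further cases it may hold less often.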